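Study notes on this step, starting from the groups. Both partners carry an acetyl group right on a reacting atom. In `CC(=O)[N-:3][N+:9](C)=[CH2:6]` the acetyl stands on N3, the nitrogen with the formal minus charge. N3 is bonded to N9, which has the formal plus charge, a methyl group and a double bond to the methylene end, C6. In `CC(=O)[C:2]#[CH:4]` the acetyl stands on C2, one end of the triple bond, and the other end, C4, bears one hydrogen. The step as drawn is `CC(=O)[N-:3][N+:9](C)=[CH2:6].CC(=O)[C:2]#[CH:4]>>CC(=O)[N:3]1[N:9](C)[CH2:6][CH:4]=[C:2]1C(C)=O`.

As drawn, from left to right, this step is a 1,3-dipolar cycloaddition of an azomethine imine to an alkyne.

Now the bonds, going by the labels. Two bonds form, and each one links the two partners. C6-C4 forms between the methylene end of the azomethine imine and the alkyne carbon with the hydrogen. N3-C2 forms between the two atoms that hold an acetyl group, so those two acetyl groups end up on neighbouring ring atoms. Inside the azomethine imine, C6-N9 drops to a single bond. Inside the alkyne, C4-C2 goes from a triple bond to a double bond. No bond breaks outright, and the nitrogen-nitrogen bond stays in place. Both formal charges are gone from the drawn product.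

What is new in `CC(=O)[C:2]1=[CH:4][CH2:6][N:9](C)[N:3]1C(C)=O` is a five-membered ring of two nitrogens and three carbons, with a carbon-carbon double bond in it. N9 keeps its methyl group, C6 is now a ring methylene, and C4 is a ring carbon with one hydrogen.

Counted from the complex of the two partners: electronic energies, gas phase, geometries from B3LYP-D3(BJ)/def2-SVP throughout. From the separated molecules this step's barrier at B3LYP-D3(BJ)/def2-SVP reads 1.7 kcal/mol; they first bind to a complex 5.5 kcal/mol below them, and from that complex the barriers here are counted. Keep basis-set superposition in mind: with a double-zeta basis, partners that sit close use each other's basis functions, so the complex and the saddle point both come out a few kcal/mol too low relative to the separated molecules. This step's barrier is 7.2 kcal/mol at B3LYP-D3(BJ)/def2-SVP and 11.8 kcal/mol at ωB97M-V/def2-TZVP: it moves by +4.6 kcal/mol. That move has a median of +3.1 kcal/mol in its class (62 steps computed alike) and runs from +2.0 kcal/mol to +3.8 kcal/mol in eight of ten: this step lies over the upper end of that span. Add the class's median to a barrier at B3LYP-D3(BJ)/def2-SVP: in eight of ten or more of these steps the sum lay within 1.1 kcal/mol of the barrier at ωB97M-V/def2-TZVP; on a next step of the class allow for as much. For this step the sum did not come within the allowance: 10.3 kcal/mol, 1.5 kcal/mol from its barrier at ωB97M-V/def2-TZVP; with nothing added the two barriers lie 4.6 kcal/mol apart; this step is one of the 62 steps counted.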